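Which bonds are made and which change in the step `CC(=O)[CH:7]=[N+:4]=[N-:2].C/[CH:1]=[N:3]/C>>CC(=O)[C@@H:7]1[N:4]=[N:2][N:3](C)[C@H:1]1C`? The step drawn here, read from left to right, is a 1,3-dipolar cycloaddition of a diazo compound to an imine. C7-C1 and N2-N3 are the two bonds to be made, and no bond is broken outright. C7-N4 drops to a single bond, and C1-N3 drops to a single bond. The first reactant is a diazo ketone: C7 carries an acetyl group and one hydrogen and is double-bonded to N4, which bears a formal positive charge, and N4 is double-bonded to N2, which bears a formal negative charge. The second reactant is an imine: C1 carries a methyl group and one hydrogen, N3 carries a methyl group, and these two methyl groups stand trans across C1-N3. The product is a five-membered ring running through C7, N4, N2, N3 and C1, with the formal charges on N4 and N2 gone. C7 and C1 are stereocentres in the product, each with the configuration as drawn. The transition state is s-trans: the carbonyl oxygen lies on the side of its bond to C7 away from the double bond C7-N4. All barriers rest on electronic energies from B3LYP-D3(BJ)/def2-SVP; barriers are heights above the separated molecules; the geometries are those optimised in the gas phase, and a solvent model enters by single-point energies on them. This step's barrier is 22.7 kcal/mol in a conductor-like polarizable continuum model of acetonitrile and 21.7 kcal/mol in the SMD (solvation model based on density) continuum model of acetonitrile, and the shift is -1.0 kcal/mol. Among the steps counted for the class, 65 in all, the shifts centre on a median of -0.9 kcal/mol, with eight of ten inside -1.5 kcal/mol to -0.4 kcal/mol; this step belongs to those counted and lies within that span. For a further step that belongs to this class, the estimate of the barrier in the SMD model of acetonitrile is the value in the conductor-like model of acetonitrile less 0.9 kcal/mol, the margin being 0.6 kcal/mol, the farthest that the span runs from its median; the margin is as wide as the shift scatters in the class and says nothing of a model's accuracy; with 0.6 kcal/mol of margin on 0.9 kcal/mol, eight cases of ten share the sign of the shift, while its size runs from -1.5 kcal/mol to -0.4 kcal/mol. On the present step 22.7 kcal/mol less 0.9 kcal/mol comes out at 21.8 kcal/mol; computed in the SMD model of acetonitrile, the barrier is 21.7 kcal/mol; the two lie 0.1 kcal/mol apart, inside the margin; without the 0.9 kcal/mol of the rule the gap is 1.0 kcal/mol.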